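Student: I have this step on my page; what do I read off its structures, and what does the calculation make of its two sides?

Tutor: Start with the groups at the reacting atoms, and take the drawing as it stands: `CC(=O)O/[CH:4]=[CH:1]\[CH:5]=[CH2:8].N#C[C:6]#[C:7]C#N>>CC(=O)O[C@H:4]1[CH:1]=[CH:5][CH2:8][C:6](C#N)=[C:7]1C#N`. The step drawn here, read from left to right, is a Diels-Alder reaction with an alkyne as the dienophile. The diene `[CH2:8]=[CH:5]/[CH:1]=[CH:4]\OC(C)=O` is an open chain of four carbons in the order C4, C1, C5, C8, with double bonds C1-C4 and C8-C5. Its end atom C4 carries one hydrogen and the oxygen of an acetoxy group, and across C1-C4 that oxygen and C5 are drawn cis. The other end atom, C8, is a methylene end. The alkyne `N#C[C:6]#[C:7]C#N` has the triple bond C6-C7, and each of those two carbons carries a cyano group.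

The product `CC(=O)O[C@H:4]1[CH:1]=[CH:5][CH2:8][C:6](C#N)=[C:7]1C#N` is a single molecule holding every atom of both partners, built on a six-membered carbon ring. Two bonds form: C8-C6 joins the methylene end to one alkyne carbon, and C4-C7 joins the acetoxy-bearing carbon to the other. C1-C4 drops to a single bond, C8-C5 drops to a single bond, and C5-C1 rises to a double bond. C6-C7, triple in the alkyne, is a double bond in the ring. C4 is drawn as a stereocentre with one configuration written.

Energies, geometries and harmonic frequencies alike come from B3LYP-D3(BJ)/def2-SVP, gas phase; each reaction energy is the difference between the separate, relaxed molecules of the two sides: what the product side has, less what the reactant side has; throughout this class two molecules become one. For this step the calculation gives a reaction energy of -63.4 kcal/mol in electronic energy and of -59.2 kcal/mol with zero-point energy: its correction is +4.2 kcal/mol. The correction is a change in zero-point energy, the energy that every vibration keeps even at absolute zero: one molecule made from two has more vibrations than the two had together. For the 22,029 computed steps of whatever class in which two molecules become one, the largest with 28 non-hydrogen atoms, the median correction is +4.5 kcal/mol, four in five from +3.4 kcal/mol to +5.6 kcal/mol; so a step of no known class is estimated by its electronic reaction energy plus 4.5 kcal/mol, with 1.1 kcal/mol as the margin. That count is mostly of cycloadditions, though, and a whole class of any kind can lie outside its margin. For the 121 steps counted in this class alone the correction has a median of +4.5 kcal/mol and spans +3.7 kcal/mol to +5.2 kcal/mol in four cases of five; this step lies inside that range. The reaction energy with zero-point energy of a further step of this class is estimated by its electronic reaction energy plus 4.5 kcal/mol, the margin being 0.8 kcal/mol, that range's farthest reach from its median; the margins told here describe the correction's spread, not the reaction energy's accuracy. Worked on this step, the rule by the count of molecules gives -58.9 kcal/mol; computed: -59.2 kcal/mol; 0.3 kcal/mol apart, inside the count's margin of 1.1 kcal/mol. With the class's median instead, -63.4 kcal/mol plus 4.5 kcal/mol makes -58.9 kcal/mol, 0.3 kcal/mol away from the computed -59.2 kcal/mol, inside the class's margin of 0.8 kcal/mol; of the two rules neither lands nearer.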